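Take a look at what sits on the reacting atoms in this reaction: `CC[C@:4]1(c2c(F)c(F)c(F)c(F)c2F)[CH2:6][C:1](=O)[O:7]1>>CC[C:4](c1c(F)c(F)c(F)c(F)c1F)=[CH2:6].O=[C:1]=[O:7]`. As drawn, from left to right, this step is a loss of carbon dioxide from a beta-lactone ([2+2] cycloreversion to an alkene).

What do you see at C4? It carries an ethyl group and a pentafluorophenyl group, a benzene ring with fluorine on all five of its free carbons. Its other two bonds go to C6 and O7, so C4 bears four different groups and is a stereocentre as drawn. And next door? C6 is a methylene group with two hydrogens and no other substituent, bonded to C4 and C1. C1 is the carbonyl carbon, bonded to C6, O7 and the carbonyl oxygen. O7 is the ring oxygen, bonded to C1 and C4.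

How big is the ring? Count round it: C4, C6, C1, O7. That makes four atoms, three of them carbon and one oxygen. Where are the fluorines? All five stand on the benzene ring, and two of them sit on the carbons next to the one bonded to C4.

Which bonds change? Two bonds break, C6-C1 and C4-O7, and they share no atom. C6-C4 rises to a double bond. O7-C1 rises to a double bond as well.

What comes out? Two molecules, `[CH2:6]=[C:4](CC)c1c(F)c(F)c(F)c(F)c1F` and `O=[C:1]=[O:7]`. The new alkene has C4 bearing the ethyl group, the pentafluorophenyl group and its double bond to C6, and C6 is now a methylene end. In the new carbon dioxide, C1 bears two double-bonded oxygens, O7 and the former carbonyl oxygen.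

In this class one molecule passes through the saddle point; level, geometries and harmonic frequencies: B3LYP-D3(BJ)/def2-SVP, gas phase; both barriers count from the reactant at its lowest located minimum. Vibrations keep half a quantum each even at absolute zero: the zero-point energy; its change on the way to the saddle point goes into the barrier. 34.5 kcal/mol in electronic energy, 32.4 kcal/mol with zero-point energy: a correction of -2.1 kcal/mol. Four in five of 170 counted reactions of the class show a correction from -2.8 kcal/mol to -2.0 kcal/mol, median -2.4 kcal/mol. Taking 2.4 kcal/mol off the electronic barrier of each of these reactions gave the one with zero-point energy to within 0.4 kcal/mol in at least four cases in five: the margin to keep. Here: 32.1 kcal/mol with the median correction, 32.4 kcal/mol by the calculation: 0.3 kcal/mol apart, inside the margin. B3LYP-D3(BJ)/def2-SVP puts this step's electronic barrier too low: on the same geometries ωB97M-V/def2-TZVP gives 42.0 kcal/mol.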